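`C[n:4]1[n:2][n:1][c:9](-c2ccc(C3OCCO3)o2)[n:6]1`

The five-membered ring of the reactant is built from four nitrogen atoms and one carbon atom. A methyl group sits on N4. The furan ring sits on C9, the one carbon of the ring, and the two carbons beside the furan oxygen both carry a substituent: one is joined to C9, the other to a dioxolane ring. N2 is bonded to N4, N1 to C9, and N2 and N1 to each other, and neither carries a group. N6 stands between C9 and N4 and also carries no group.

The reaction as drawn is `C[n:4]1[n:2][n:1][c:9](-c2ccc(C3OCCO3)o2)[n:6]1>>C[N-:4][N+:6]#[C:9]c1ccc(C2OCCO2)o1.[N:2]#[N:1]`.

The step drawn here, read from left to right, is a loss of dinitrogen from a 2,5-disubstituted tetrazole to a nitrile imine.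

Two bonds break, C9-N1 and N4-N2. Each has one end on a ring atom that bears a group, C9 or N4, and its other end on the pair N1 and N2. That pair leaves as `[N:2]#[N:1]`, where N2-N1 is drawn triple. What remains is `C[N-:4][N+:6]#[C:9]c1ccc(C2OCCO2)o1`, an open chain in which N6 is drawn triple to C9 and bears a positive formal charge, and N4, still bearing the methyl group, bears a negative one.

In what comes, energies are given in electronic energy at B3LYP-D3(BJ)/def2-SVP in the gas phase, unless something else is named, and a barrier is counted from the minimum at the reactant end of the path. Likewise, by bond order is meant the Wiberg bond order in the IAO basis, by charge the IAO charge. Along the path the bonds change in one stage.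

What do C9-N1 and N4-N2 look like on the climb? At 2% of the stretch of the path in which the bonds change the electronic energy at B3LYP-D3(BJ)/def2-SVP in the gas phase is 9.3 kcal/mol above the minimum at the reactant end of the path, with C9-N1 at 1.38 Å (bond order 1.26), N4-N2 at 1.43 Å (1.18).

Where does the transition state lie? The transition state lies at 53% of the stretch of the path in which the bonds change.

How far have the bond changes come there? Judged by how far the bond changes have come at the transition state, 66% on average (under 40% early, over 60% late), the transition state is late; the per cent of the stretch says where it lies on the way, which is another measure.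

How high is the barrier? The climb to the transition state comes out as a 43.6 kcal/mol barrier in electronic energy above the minimum at the reactant end of the path at B3LYP-D3(BJ)/def2-SVP in the gas phase. Beside it stands a 51.4 kcal/mol barrier in electronic energy above the minimum at the reactant end of the path at ωB97M-V/def2-TZVP//B3LYP-D3(BJ)/def2-SVP in the gas phase.

At the saddle point, the bonds to look at are again C9-N1 and N4-N2. At 53% of the stretch of the path in which the bonds change the electronic energy at B3LYP-D3(BJ)/def2-SVP in the gas phase is 43.6 kcal/mol above the minimum at the reactant end of the path, with C9-N1 at 1.81 Å (bond order 0.53), N4-N2 at 2.10 Å (0.37).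

The point at 53% of that stretch is not the path's end: its energy stands 22.1 kcal/mol above the minimum at the product end of the path. The step comes with a reaction energy of 21.5 kcal/mol in electronic energy between the minima at the two ends of the path at B3LYP-D3(BJ)/def2-SVP in the gas phase.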